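Bonds to make and break, by label, in `c1ccc([C:2]2=[N:7][C@H:3](c3ccoc3)[CH2:5]2)cc1>>c1ccc([C:2](/[N:7]=[CH:3]\c2ccoc2)=[CH2:5])cc1`: C5-C3, C5-C2, N7-C3 and C2-N7. The step drawn here, read from left to right, is a four-electron ring opening of a 1-azetine.

Start with the reactant. Its ring has four atoms: C2, N7, C3 and C5, in that order around the ring, closing through the bond between C5 and C2. The one double bond of the ring joins C2 and N7. C2 carries a phenyl ring and no hydrogen. N7 carries nothing beyond its two ring neighbours. C5 is a methylene group, with two hydrogens, bonded to C2 and C3. C3 is the stereocentre as drawn: it bears one hydrogen and a furan ring, attached through a furan carbon that is not bonded to the furan oxygen. The molecule is neutral and has no formal charges. Both aromatic substituents stay as drawn on the two sides of the arrow, and every hydrogen stays on its carbon.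

Now the changes, all in the same step. C5-C3 breaks, the one bond lost outright, and the four-membered ring opens to a chain. C5-C2 rises to a double bond, N7-C3 rises to a double bond, and C2-N7 drops to a single bond. The new chain therefore has two double bonds, one on each side of N7's single bond to C2. C5 is now a terminal methylene end, C2 keeps its phenyl ring, and C3, with its stereocentre gone, bears its hydrogen and the furan ring at the far end of the new carbon-nitrogen double bond.

Counted from the reactant at its lowest located minimum: electronic energies, gas phase, geometries from B3LYP-D3(BJ)/def2-SVP throughout. 34.7 kcal/mol at B3LYP-D3(BJ)/def2-SVP, 39.4 kcal/mol at ωB97M-V/def2-TZVP: this step's barrier moves by +4.7 kcal/mol between the two. Among the 328 steps of its class computed alike the median move is +3.7 kcal/mol; between +2.7 kcal/mol and +5.3 kcal/mol lie eight of ten: this step lies inside that span. Add the class's median to a barrier at B3LYP-D3(BJ)/def2-SVP: in eight of ten or more of these steps the sum lay within 1.6 kcal/mol of the barrier at ωB97M-V/def2-TZVP; on a next step of the class allow for as much. This step's own sum, 38.4 kcal/mol, misses its barrier at ωB97M-V/def2-TZVP by 1.0 kcal/mol: within the allowance.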